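Groups at the reacting atoms, as drawn in `C[Si](C)(C)O[C:4]#[C:6][CH2:8][O:5][CH:1]=[CH2:9]>>C[Si](C)(C)O[C:4]([CH2:9][CH:1]=[O:5])=[C:6]=[CH2:8]`: a trimethylsilyloxy group on the alkyne carbon C4, the methylene carbon C8 on the other alkyne carbon C6, and O5 between C8 and the vinyl group C1-C9. As drawn, from left to right, this step is a propargyl Claisen-type [3,3]-sigmatropic rearrangement to an allene.

The reactant is an open chain, and the six reacting atoms run along it in the order C4, C6, C8, O5, C1, C9. C4 and C6 bear no hydrogen. C8 and the terminal C9 are each a methylene carbon, and C1 bears one hydrogen. The silicon, its three methyl groups and its oxygen take no part in the changes of bonding as drawn. Neither molecule holds a ring as drawn.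

One bond forms and one breaks: C9-C4 is the new carbon-carbon bond, joining the two ends of that chain, and O5-C8 breaks. The other four bonds change order as drawn. C1-O5 rises to a double bond. C9-C1 drops to a single bond. C8-C6 rises to a double bond. C6-C4 goes from triple to double. At the saddle point the reacting atoms form a ring of six atoms: C4, C6, C8, O5, C1, C9.

The product `[CH2:8]=[C:6]=[C:4]([CH2:9][CH:1]=[O:5])O[Si](C)(C)C` has a new aldehyde group, C1 bearing O5 and its hydrogen, linked through the methylene carbon C9 to C4. C4 still bears the trimethylsilyloxy group and now stands at one end of an allene, with C6 at its centre and C8 as the terminal methylene carbon.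

The geometries come from B3LYP-D3(BJ)/def2-SVP; the barriers, electronic energies in the gas phase, count from the reactant at its lowest located minimum. The barrier of this step: 26.8 kcal/mol at B3LYP-D3(BJ)/def2-SVP; 25.4 kcal/mol at B3LYP-D3(BJ)/def2-TZVP; the move, -1.4 kcal/mol. Of its class 112 steps are computed alike: for them that move has a median of -1.1 kcal/mol, and eight of ten lie between -1.8 kcal/mol and +0.3 kcal/mol: this step lies inside that span. A next step of this class computed alike: its barrier at B3LYP-D3(BJ)/def2-SVP plus the class's median, give or take 1.4 kcal/mol, is what to expect at B3LYP-D3(BJ)/def2-TZVP: it held in eight of ten or more of these steps. Held against this step: the sum, 25.7 kcal/mol, lies 0.3 kcal/mol from the barrier at B3LYP-D3(BJ)/def2-TZVP, 25.4 kcal/mol: inside the allowance.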